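Question: how high is the barrier for the addition of `C=CC(N)=O` to `ClC1=CC=CCC1`, and what does that number depend on?

Start from the drawn structures. In `Cl[C:7]1=[CH:3][CH:5]=[CH:6]CC1` the chlorine sits on C7, one end of the four-carbon unit C7, C3, C5, C6, which is part of a six-membered ring. In `NC(=O)[CH:9]=[CH2:1]` the carboxamide group sits on C9, and C1 is a plain methylene end. C7-C1 forms and C6-C9 forms. C7-C3 and C5-C6 each drop to a single bond, C3-C5 rises to a double bond, and C1-C9 drops to a single bond. The reacting atoms form a ring of six atoms at the endo transition state, and the product is `NC(=O)[C@@H]1C[C@]2(Cl)C=C[C@H]1CC2`.

The forecaster reasoned that the carboxamide group activates its alkene only moderately, so that the barrier should lie between those of strongly activated and unactivated partners. It thought that the chlorine would dampen the diene slightly. The forecaster argued that the ring locks the diene in its reactive form, which should spare a conformational cost. The reaction energy was expected to be strongly negative, since two pi bonds would be traded for two sigma bonds, and the bicyclic frame was expected to take back some of that gain.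

For all energies, the level is ωB97M-V/def2-TZVP//B3LYP-D3(BJ)/def2-SVP in the gas phase and the energies are given in electronic energy, unless something else is named; a barrier is counted from the separated molecules. The calculation finds a 17.9 kcal/mol barrier in electronic energy above the separated molecules at ωB97M-V/def2-TZVP//B3LYP-D3(BJ)/def2-SVP in the gas phase. On this height, the blind forecast of 17.0 kcal/mol for the barrier in electronic energy above the separated molecules at ωB97M-V/def2-TZVP//B3LYP-D3(BJ)/def2-SVP in the gas phase lies 0.9 kcal/mol under the calculated value and counts as a hit. The step as a whole has a reaction energy of -39.2 kcal/mol in electronic energy between the separate, relaxed molecules of the two sides at ωB97M-V/def2-TZVP//B3LYP-D3(BJ)/def2-SVP in the gas phase. The blind forecast of -35.0 kcal/mol for the reaction energy in electronic energy between the separate, relaxed molecules of the two sides at ωB97M-V/def2-TZVP//B3LYP-D3(BJ)/def2-SVP in the gas phase lies 4.2 kcal/mol over the calculated value.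

Now the kind of energy. Adding vibrations, going from electronic energy to electronic energy with zero-point energy at B3LYP-D3(BJ)/def2-SVP in the gas phase raises the barrier, counted from the separated molecules, by 1.8 kcal/mol. The enthalpy count comes out as an 18.9 kcal/mol barrier in enthalpy above the separated molecules at ωB97M-V/def2-TZVP//B3LYP-D3(BJ)/def2-SVP in the gas phase. The free energy of activation is the free energy of the transition state minus that of the chosen starting point, at a stated temperature and standard state. The harmonic treatment yields a 33.3 kcal/mol barrier in free energy (harmonic, 1 atm) above the separated molecules at ωB97M-V/def2-TZVP//B3LYP-D3(BJ)/def2-SVP in the gas phase. With the other treatment of low modes and the other standard state one obtains a 31.9 kcal/mol barrier in free energy (low modes after Grimme, 1 M) above the separated molecules at ωB97M-V/def2-TZVP//B3LYP-D3(BJ)/def2-SVP in the gas phase.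

Finally the starting point of the count. The two partners form a complex, and the same saddle point then stands as a 22.6 kcal/mol barrier in electronic energy above the complex of the two partners at ωB97M-V/def2-TZVP//B3LYP-D3(BJ)/def2-SVP in the gas phase.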